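`COC(OC)[C@:1]1(C(F)(F)F)[CH2:8][C:5](=O)[O:6]1`

A: On C1 sit a trifluoromethyl group and a dimethoxymethyl group, the latter a carbon with two methoxy groups and one hydrogen. Next to C1 stand C8, a methylene, and O6, the ring oxygen. C5 links C8 and O6 and carries the carbonyl oxygen.

B: How large is the ring?

A: The ring as drawn has four atoms. C1 bears no hydrogen, and it is a stereocentre in the drawing.

B: And what does the drawn reaction do with them?

A: The reaction as drawn is `COC(OC)[C@:1]1(C(F)(F)F)[CH2:8][C:5](=O)[O:6]1>>COC(OC)[C:1](C(F)(F)F)=[CH2:8].O=[C:5]=[O:6]`. On the right, C1 and C8 stay joined in an alkene that keeps both groups on C1, with C8 as the methylene end. C5 and O6 leave with the carbonyl oxygen as carbon dioxide.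

B: Which bonds does that touch?

A: C8-C5 breaks and C1-O6 breaks. C8-C1 rises to a double bond, and O6-C5 rises to a double bond. The methoxy groups and the trifluoromethyl group stand outside the list of bonds that change.

As drawn, from left to right, this step is a loss of carbon dioxide from a beta-lactone ([2+2] cycloreversion to an alkene).

B: Before any numbers, what would one expect from the structures alone?

A: The forecaster reasoned that C1-O6 would loosen first. It reasoned that stretching this bond would give the leaving fragment carboxylate-like character and C1 a partial positive charge. The forecaster expected the breaking of C8-C5 to relieve that charge.

B: Would the groups on C1 welcome such a charge?

A: The forecaster thought that the trifluoromethyl group would disfavour positive character at C1 by induction. It expected the same of the dimethoxymethyl group, which would have no lone pair directly on C1 to donate. The forecaster argued that this should raise the energy of the transition state.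

B: Could C8-C5 go first instead?

A: The forecaster reasoned that this would leave an unstabilised carbanion at a primary carbon. In the forecaster's view, the bond to oxygen would stay the leading one.

B: So what did it settle on?

A: It expected a single concerted transition state with both ring bonds clearly elongated. It expected that point to lie centrally between reactant and product geometry. It also guessed a figure for the barrier.

B: Then to the calculation. What are the terms?

A: What follows is electronic energy at B3LYP-D3(BJ)/def2-SVP in the gas phase wherever nothing else is named, with each barrier counted from the minimum at the reactant end of the path. By bond order is meant the Wiberg bond order in the IAO basis, by charge the IAO charge.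

B: What is there to look at along the way?

A: The two ring bonds that break, C8-C5 and C1-O6, are the ones to watch. Both are single bonds in the drawing. Take a point near the start of the stretch in which they change. 3% into the stretch of the path in which the bonds change, the electronic energy at B3LYP-D3(BJ)/def2-SVP in the gas phase stands at 10.4 kcal/mol above the minimum at the reactant end of the path; C8-C5 is 1.53 Å long (bond order 0.93), C1-O6 is 1.66 Å long (0.82).

B: Now the saddle point. Where along the path does it stand?

A: The transition state lies at 56% of the stretch of the path in which the bonds change. At that geometry the same two ring bonds are the ones to read. 56% into the stretch of the path in which the bonds change, the electronic energy at B3LYP-D3(BJ)/def2-SVP in the gas phase stands at 41.4 kcal/mol above the minimum at the reactant end of the path; C8-C5 is 1.82 Å long (bond order 0.51), C1-O6 is 2.08 Å long (0.23). At 56% of that stretch the path is not yet at its end: the energy there lies 56.4 kcal/mol above the minimum at the product end of the path. The calculation finds a -15.0 kcal/mol reaction energy in electronic energy between the minima at the two ends of the path at B3LYP-D3(BJ)/def2-SVP in the gas phase for the step.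

B: What of the position of that saddle point?

A: As to its position, the blind forecast that the transition state would be central does not hold: judged by how far the bond changes have come, the transition state is late.

B: Do the two ring bonds go one after the other?

A: C1-O6 is further along than C8-C5 at the transition state. C1-O6 is half changed at 43% of the stretch of the path in which the bonds change, and C8-C5 is half changed at 58% of that stretch. The blind forecast that C1-O6 would change before C8-C5 along the path has the numbers leaning in its favour: they put C1-O6 ahead, though not by enough on every measure for a firm call.

B: And the shape of the path as a whole?

A: The forecast that the path would run in one stage holds: the path has a single stage.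

B: How high is the climb to that saddle point?

A: The calculation gives a 41.4 kcal/mol barrier in electronic energy above the minimum at the reactant end of the path at B3LYP-D3(BJ)/def2-SVP in the gas phase. Beside it stands a 46.7 kcal/mol barrier in electronic energy above the minimum at the reactant end of the path at ωB97M-V/def2-TZVP//B3LYP-D3(BJ)/def2-SVP in the gas phase. The blind forecast of 46.0 kcal/mol for the barrier in electronic energy above the minimum at the reactant end of the path at B3LYP-D3(BJ)/def2-SVP in the gas phase came out 4.6 kcal/mol too high.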